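The reactant end of the path holds two partners, and no bond among them has changed yet. The step as drawn is `COC(=O)[N-:3][N+:2](C)=[CH2:7].C[C:4](C=O)=[CH2:1]>>COC(=O)[N:3]1[N:2](C)[CH2:7][C@:4](C)(C=O)[CH2:1]1`.

The step drawn here, read from left to right, is a 1,3-dipolar cycloaddition of an azomethine imine to an alkene.

One partner is `COC(=O)[N-:3][N+:2](C)=[CH2:7]`. N3 carries the negative formal charge and the methoxycarbonyl group. N2 carries the positive formal charge and a methyl group, and it is doubly bonded to the methylene carbon C7. N2 is the middle atom of the dipole, with N3 and C7 at its two ends. The other partner is `C[C:4](C=O)=[CH2:1]`. C4 bears a methyl group and a formyl group, and it is doubly bonded to the methylene carbon C1.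

Two bonds form, C7-C4 and N3-C1. C7-N2 drops to a single bond, and C4-C1 drops to a single bond. Read round the ring of the drawn product, the atoms run N3, N2, C7, C4, C1 and back to N3. The drawn product, `COC(=O)N1C[C@@](C)(C=O)CN1C`, has a five-membered ring. The methoxycarbonyl group, the formyl group and both methyl groups stay where they stand in the drawing, and the two formal charges are gone.

Energies now enter, and the level is B3LYP-D3(BJ)/def2-SVP in the gas phase and the energies are given in electronic energy, unless something else is named; a barrier is counted from the complex of the two partners. Throughout, the bond orders are of Wiberg's kind, in the IAO basis.

The atom pairs to watch are C7 with C4 and N3 with C1. In the calculation, the point at 26% of the stretch of the path in which the bonds change has an electronic energy at B3LYP-D3(BJ)/def2-SVP in the gas phase of 4.9 kcal/mol above the complex of the two partners, with 2.63 Å for C7-C4 (bond order 0.12), 2.24 Å for N3-C1 (0.22).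

Where does the transition state lie? The transition state lies at 44% of the stretch of the path in which the bonds change.

How far have the two forming bonds come there? Early or late is judged here by the bond orders: on average the two forming bonds have come 32% of their way at the transition state (early under 40%, late over 60%), which makes it early; the place on the way, in per cent of the stretch, is a second measure.

How high is this transition state? It stands at a barrier of 6.5 kcal/mol at B3LYP-D3(BJ)/def2-SVP in the gas phase, in electronic energy, above the complex of the two partners, beside a barrier of 9.6 kcal/mol at ωB97M-V/def2-TZVP//B3LYP-D3(BJ)/def2-SVP in the gas phase, in electronic energy, above the complex of the two partners.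

The optimised structure of the transition state is exo, with the formyl group as the reference group, and s-trans. The path has a single stage.

What lengths and bond orders do C7-C4 and N3-C1 have towards the close of the stretch in which they change? Here the point at 99% of the stretch of the path in which the bonds change has an electronic energy at B3LYP-D3(BJ)/def2-SVP in the gas phase of 26.8 kcal/mol below the complex of the two partners, with 1.66 Å for C7-C4 (bond order 0.88), 1.52 Å for N3-C1 (0.93).

At 99% of that stretch the path is not yet at its end: the energy there lies 7.5 kcal/mol above the minimum at the product end of the path. The step has a -34.3 kcal/mol reaction energy at B3LYP-D3(BJ)/def2-SVP in the gas phase, in electronic energy, between the minima at the two ends of the path.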